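`C/[N:6]=[C:4](\c1cc(F)cc(F)c1)[O:3][C:7](C)=O`

A: N6 carries a methyl group, C4 carries a difluorophenyl ring, and O3 carries an acetyl group through its carbonyl carbon C7. The whole step as drawn is `C/[N:6]=[C:4](\c1cc(F)cc(F)c1)[O:3][C:7](C)=O>>C[N:6]([C:4](c1cc(F)cc(F)c1)=[O:3])[C:7](C)=O`.

B: What does it amount to?

A: As drawn, from left to right, this step is a Mumm rearrangement.

B: Which bonds change, going by the drawing?

A: N6-C7 forms and O3-C7 breaks. C4-O3 rises to a double bond, and C4-N6 drops to a single bond. The acetyl group moves from O3 to N6, and no atom leaves the molecule.

B: What would one expect from the structures alone, with no calculation at hand?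

A: The forecaster pictured N6 attacking C7 in a cyclic transition state. It reasoned that this geometry would be hard to reach. The forecaster thought the methyl group on N6 would add to the cost. It reasoned that the two fluorines would leave C4 less able to carry positive charge, and that this would push the barrier up.

B: Anything pulling the other way?

A: The forecaster argued that a product lying below the reactant should pull the transition state toward the reactant and bring the barrier down somewhat.

B: And the energy of the whole step?

A: The forecaster reasoned that the carbonyl pair of the product should be more stable than the imine pair of the reactant. It judged that the two fluorines would affect both sides alike. The forecaster expected the product to lie below the reactant.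

B: How high is the climb, then?

A: Unless something else is named, an energy here is an electronic energy at ωB97M-V/def2-TZVP on geometries from B3LYP-D3(BJ)/def2-SVP in the gas phase, and a barrier is counted from the reactant at its lowest located minimum. The calculation finds a barrier of 20.3 kcal/mol in electronic energy above the reactant at its lowest located minimum at ωB97M-V/def2-TZVP//B3LYP-D3(BJ)/def2-SVP in the gas phase.

B: Against the forecast?

A: The blind forecast of 34.0 kcal/mol for the barrier in electronic energy above the reactant at its lowest located minimum at ωB97M-V/def2-TZVP//B3LYP-D3(BJ)/def2-SVP in the gas phase was 13.7 kcal/mol too high.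

B: That is one number for one saddle point. What happens when the kind of energy changes?

A: Start with the vibrations. Zero-point energy is the vibrational energy that a molecule keeps even in its lowest state. Counting it yields a barrier of 19.7 kcal/mol in electronic energy with zero-point energy above the reactant at its lowest located minimum at ωB97M-V/def2-TZVP//B3LYP-D3(BJ)/def2-SVP in the gas phase.

B: Enthalpy?

A: Enthalpy yields a barrier of 19.3 kcal/mol in enthalpy above the reactant at its lowest located minimum at ωB97M-V/def2-TZVP//B3LYP-D3(BJ)/def2-SVP in the gas phase.

B: Free energy?

A: The harmonic treatment yields a barrier of 20.8 kcal/mol in free energy (harmonic, 1 atm) above the reactant at its lowest located minimum at ωB97M-V/def2-TZVP//B3LYP-D3(BJ)/def2-SVP in the gas phase.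

B: What do the low modes do to that?

A: Handled after Grimme, they leave a barrier of 20.2 kcal/mol in free energy (low modes after Grimme, 1 atm) above the reactant at its lowest located minimum at ωB97M-V/def2-TZVP//B3LYP-D3(BJ)/def2-SVP in the gas phase.

B: And the standard state?

A: The harmonic figure becomes a barrier of 20.8 kcal/mol in free energy (harmonic, 1 M) above the reactant at its lowest located minimum at ωB97M-V/def2-TZVP//B3LYP-D3(BJ)/def2-SVP in the gas phase. The Grimme figure becomes a barrier of 20.2 kcal/mol in free energy (low modes after Grimme, 1 M) above the reactant at its lowest located minimum at ωB97M-V/def2-TZVP//B3LYP-D3(BJ)/def2-SVP in the gas phase.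

B: Where does the step lead?

A: The step ends with a reaction energy of -18.9 kcal/mol in electronic energy between the minima at the two ends of the path at ωB97M-V/def2-TZVP//B3LYP-D3(BJ)/def2-SVP in the gas phase. Beside it stands a reaction energy of -20.4 kcal/mol in electronic energy between the minima at the two ends of the path at B3LYP-D3(BJ)/def2-SVP in the gas phase. The step also has a reaction energy of -15.6 kcal/mol in electronic energy between the separate, relaxed molecules of the two sides at ωB97M-V/def2-TZVP//B3LYP-D3(BJ)/def2-SVP in the gas phase. The blind forecast of -20.0 kcal/mol for the reaction energy in electronic energy between the separate, relaxed molecules of the two sides at ωB97M-V/def2-TZVP//B3LYP-D3(BJ)/def2-SVP in the gas phase was 4.4 kcal/mol too low.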